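Picture somebody who is handed this reaction and nothing else: `C=[C:7](C)[CH2:2][C:1](=O)[O:5]C>>O=[C:1]=[CH2:2].C=[C:7](C)[O:5]C`. What could that forecaster see? The drawn structures, the list of bonds that change, and the questions to be answered. What could it not see? Any number from the calculation.

Read the structures yourself before we listen to the forecast. The reactant `C=[C:7](C)[CH2:2][C:1](=O)[O:5]C` is a methyl ester. Its acyl carbon C1 carries the methoxy oxygen O5 and the methylene carbon C2, and C2 is bonded to C7, a carbon of the alkene that also bears a methyl group. On the product side stand two molecules, `O=[C:1]=[CH2:2]` and `C=[C:7](C)[O:5]C`. Between the two pictures C7-O5 forms, C2-C7 breaks and C1-O5 breaks. The reacting atoms C1, C2, C7 and O5 form a ring of four atoms at the transition state.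

Now the forecast. The forecaster reasoned that a ring of this size would be a costly place for such an exchange. It reasoned that O5 would have to attack an alkene carbon that should offer it no good empty orbital. The forecaster argued that no hydrogen transfer would help, so that two strong single bonds would be given up with only partial compensation. It thought that the neighbouring double bond, the methyl group on C7 and the lone pair on O5 could ease matters somewhat. Even so, it expected a very high barrier.

What about the geometry? The forecaster assumed that the products would lie high above the reactant, so that the transition state should look like the products. It thought that the acyl carbon-oxygen bond would give way readily toward an acylium-like fragment, so that C1-O5 should be well stretched. It expected C2-C7 to be much longer than a normal single bond as well. With both breaking bonds stretched in its picture, the forecaster concluded that the transition state would be late.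

The RGD1 data set reports no path followed from this saddle point at a DFT level; it assigned the saddle point to this reaction with a trained classifier. The saddle point and the energies are the set's: electronic energies at B3LYP-D3/TZVP in the gas phase, each side as the set optimised it, each molecule on its own. Ours, at B3LYP-D3(BJ)/def2-SVP on the set's geometries, are the bond orders (Wiberg, IAO basis) and the IAO charges.

Begin with the bonds, you will meet the energies afterwards. How long is the carbon-carbon bond that breaks? The optimised saddle point has a C2-C7 distance of 2.15 Å at the transition state. The forecast of 2.10 Å for C2-C7 is 0.05 Å shorter than the calculated value and counts as a hit. And the acyl carbon-oxygen bond? In the same structure you find a C1-O5 distance of 1.56 Å. On that length, the forecast of 2.00 Å for C1-O5 is 0.44 Å longer than the calculated value. The bond that forms completes the ring, with a C7-O5 distance of 1.74 Å.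

Lengths are one measure, bond orders are another. For the two breaking bonds, the bond order of C2-C7 at the transition state, 0.39, is smaller than that of C1-O5, 0.67. The new bond shows a C7-O5 bond order of 0.52 at the transition state, and the bond inside the ketene fragment shows a C2-C1 bond order of 1.27.

How far has each bond come, counted as a share of its own change? C2-C7 stands at 61% of its change in bond order, and C1-O5 stands at 39% of its change in bond order. For the forming bond, C7-O5 stands at 48% of its change in bond order. Over the whole set, on average the three forming and breaking bonds stand at 49% of their change in bond order, and the calculation adds a synchronicity of 0.88 at the transition state. Where does that place the saddle point between the two sides? The blind forecast that the transition state would be late does not hold: the transition state is central.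

Now the energies. Between reactant and the two products the data set has a 41.7 kcal/mol reaction energy. For the back reaction there is a reverse barrier above the separate products that comes to 52.2 kcal/mol. How high is the forward climb? The saddle point stands at a barrier above the reactant that comes to 93.8 kcal/mol. As to that height, the blind forecast of 90.0 kcal/mol for the barrier lies 3.8 kcal/mol under the calculated value.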